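In `C/C(C1CCC1)=[C:3]1\[CH2:9][C:4](=O)[O:5]1>>CC(C1CCC1)=[C:3]=[CH2:9].O=[C:4]=[O:5]`, the bonds that have to be broken are C9-C4 and O5-C3. As drawn, from left to right, this step is a loss of carbon dioxide from a 4-alkylidene beta-lactone to an allene. The reactant `C/C(=[C:3]1\[CH2:9][C:4](=O)[O:5]1)C1CCC1` is built around a four-membered ring of C3, C9, C4 and O5. C3 is the ring carbon that carries the alkylidene double bond, and it is singly bonded to the ring oxygen O5 and to the methylene carbon C9, which bears two hydrogens. C4 is the carbonyl carbon of the lactone: it bears a doubly bonded oxygen outside the ring and is singly bonded to O5 and C9. The alkylidene carbon joined to C3 bears a methyl group and a cyclobutyl group. Cleavage of the two ring bonds gives two molecules. C9-C3 rises to a double bond, and C3 is the central carbon of the allene `[CH2:9]=[C:3]=C(C)C1CCC1`, with C9 as its methylene end. C4-O5 rises to a double bond, and C4, bearing two oxygens, departs as carbon dioxide, `O=C=O`. In this class one molecule passes through the saddle point; its barriers here are measured from the reactant at its lowest located minimum, at B3LYP-D3(BJ)/def2-SVP, gas phase, on that level's own geometries and harmonic frequencies. At absolute zero the vibrations still hold energy, the zero-point energy; its change up to the saddle point corrects the electronic barrier. This step's barrier: 45.0 kcal/mol in electronic energy, 42.3 kcal/mol with zero-point energy; the correction is -2.7 kcal/mol. 60 steps counted for the class: a median correction of -3.0 kcal/mol, four in five between -3.3 kcal/mol and -2.7 kcal/mol; this step's correction lies at the upper end of that range. Taking 3.0 kcal/mol off the electronic barrier of each of these steps gave the one with zero-point energy to within 0.3 kcal/mol in at least four cases in five: the margin to keep. Applied here the rule yields 42.0 kcal/mol, the calculation 42.3 kcal/mol; that leaves 0.3 kcal/mol, which is inside the margin.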